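I start from the drawing: `C(Oc1[c:5]c(C(C(c2ccccc2)c2ccccc2)=O)cc([N+]([O-])=O)c1O)[CH:3]=[CH2:4]>>c1([c:5]2[CH2:4][CH:3]COc2c(O)c(c1)[N+]([O-])=O)C(=O)C(c1ccccc1)c1ccccc1`. C5 is a ring carbon with an open valence, so it is the radical centre. On one side of it stands the ring carbon that bears the allyloxy oxygen. On the other side stands the ring carbon that bears the ketone. The nitro and hydroxyl groups sit further round the ring. C3 and C4 are the alkene carbons of the allyl group, and C4 is the methylene end. I commit to the bond changes. C4-C5 forms. C4-C3 drops to a single bond, and C3 carries the radical in the product. The drawing shows an attack of an aryl radical on an allyl group that closes a six-membered ring.

Next, what the structures should do. The forecaster reasoned that trading a weak pi bond for a strong bond to an aryl carbon should make the step favourable. It argued that a reactive aryl radical should add to an open terminal carbon at almost no cost. The forecaster thought the main cost should lie in the tether. It judged that the nitro, hydroxyl and ketone groups should change little, but was mistaken in taking them all as remote, since the ketone sits ortho to C5. It expected an early transition state and a forming C4-C5 bond at a long distance.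

Now the saddle point. How far apart are the two carbons there? The calculation returns a C4-C5 length of 2.28 Å at the saddle point. The guess of 2.32 Å for C4-C5 turned out 0.04 Å too long. In the optimised product I find C4-C5 of length 1.51 Å at the product end. I turn to the alkene bond and line up a C4-C3 distance of 1.32 Å in the path's first minimum, a C4-C3 distance of 1.35 Å in the transition state and a C4-C3 distance of 1.49 Å at the path's end.

Now I need energies. Counting starts at the minimum at the start of the path, in gas-phase electronic energy. The source of both geometries and energies is a neural network potential named OrbMol v2. How high is the step? I get a 7.5 kcal/mol barrier. The blind guess of 7.0 kcal/mol for the barrier ended up 0.5 kcal/mol too low. One question remains, the balance of the step, and here I have a -29.7 kcal/mol reaction energy from start to end of the path. The path began from a single starting conformer. The potential aims to copy ωB97M-V/def2-TZVPD.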